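Look at what sits on the reacting atoms in `[CH2:7]=[N+:3]=[N-:6].CC(C)/[CH:2]=[CH:4]/C>>CC(C)[C@H:2]1[CH2:7][N:3]=[N:6][C@@H:4]1C`. On the left you have diazomethane, a chain of three atoms: C7, N3 and N6. C7 is a methylene end with its two hydrogens, N3 bears a formal plus charge and N6 a formal minus charge. Next to it stands the alkene, with its double bond between C2 and C4. Which groups sit on that bond? C2 carries the isopropyl group and one hydrogen; C4 carries the methyl group and one hydrogen. The two groups are drawn trans across the double bond.

Now, what has to happen? Read the product atom by atom. C7 is bonded to C2, and N6 is bonded to C4, so two bonds form, C7-C2 and N6-C4. Follow the ring around as drawn: C2, C7, N3, N6, C4, and back to C2. Which end of the chain goes where? The methylene carbon C7 is joined to the carbon with the isopropyl group, and the terminal nitrogen N6 to the carbon with the methyl group. What about the bonds already there? C7-N3 drops to a single bond, and C2-C4 drops to a single bond. The product is drawn with no formal charges, and both C2 and C4 are drawn as stereocentres. Does any atom leave? No: C7 keeps its two hydrogens, and C2 and C4 keep one each. All of these changes belong to one step. At its transition state the reacting atoms C2, C7, N3, N6 and C4 form a ring of five atoms.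

How high is that step?

Energies are electronic, at B3LYP-D3(BJ)/def2-SVP; the barrier is counted from the complex of the two partners; each number in a solvent rests on single points at the gas-phase geometries and is set against the gas phase; 0.5 kcal/mol or less counts as about the same. Counted that way, the calculation finds a barrier of 20.2 kcal/mol in the gas phase. The isopropyl group stays on C2 and the methyl group stays on C4 throughout the step. For acetonitrile, the conductor-like model raises the barrier by 0.1 kcal/mol; SMD lowers it by 0.2 kcal/mol: both count as about the same as in the gas phase. For toluene, the conductor-like model raises the barrier by 0.1 kcal/mol; SMD lowers it by 0.1 kcal/mol: both count as about the same as in the gas phase. Acetonitrile and toluene leave the barrier about where the other does, 0.0 kcal/mol apart, both in the conductor-like model. The charges are IAO charges. The labelled atoms are C7, N3 and N6 of the three-atom chain and C2 and C4 of the alkene, and at them C7-C2 and N6-C4 form and C7-N3 and C2-C4 drop to single bonds. Signs aside, the labelled atoms bear 0.26 e less charge at the transition state than at the reactant end of the path. Of every 100 steps computed alike whose labelled atoms bear over 0.10 e less charge, signs aside, at the transition state, acetonitrile in the conductor-like model lowers the barrier in 31, leaves it about the same in 36 and raises it in 33: this step is one of the 36 with about the same barrier; in SMD acetonitrile leaves this step's barrier about the same.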